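Which bonds change in `COc1cccc[n:8]1.C1CC1[C:2](=[O:5])[O:6][OH:3]>>COc1cccc[n+:8]1[O-:3].C1CC1[C:2]([OH:5])=[O:6]`, and what margin belongs on the barrier of a further step of its class? The step drawn here, read from left to right, is an oxidation of a pyridine at nitrogen to its N-oxide by a peracid. Two bonds have to be made, N8-O3 and H3-O5, and two have to be broken, O3-H3 and O3-O6. The pyridine `COc1cccc[n:8]1` brings N8, a nitrogen in a six-membered ring, with two ring carbons as its neighbours and no formal charge. One of these two carbons carries a methoxy group, the other a hydrogen. The peracid `[O:5]=[C:2]([O:6][OH:3])C1CC1` brings the other named atoms. Its carbon C2 carries a cyclopropyl group, a double bond to O5 and a single bond to O6, and O6 is joined to the terminal oxygen O3, which bears H3. O3 and O5 stand in the same molecule, three bonds apart through O6 and C2. In the same step C2-O5 drops to a single bond and O6-C2 rises to a double bond. The first product, `COc1cccc[n+:8]1[O-:3]`, has O3 as a third neighbour of N8; N8 now carries a formal positive charge, and O3, bound to N8 alone, a formal negative charge. The second product, `[O:6]=[C:2]([OH:5])C1CC1`, is a carboxylic acid in which O5 bears the former H3 and O6 is bound to C2 alone. One level throughout, B3LYP-D3(BJ)/def2-SVP, geometries and harmonic frequencies included; 298.15 K, ideal gases at 1 atm each; in this class two molecules meet at the saddle point; each barrier is taken from the separated molecules. A free energy of activation holds more than the electronic barrier: the changes in zero-point energy and thermal enthalpy, and the entropy change times minus the temperature. This step's barrier is 13.2 kcal/mol in electronic energy and 24.7 kcal/mol in free energy: a correction of +11.5 kcal/mol. At the saddle point the two partners travel and tumble as one body; the free motion that is lost shows in the entropy term, +11.6 kcal/mol by itself. 58 steps of the class are counted: their median correction is +10.2 kcal/mol, and four of five run from +9.7 kcal/mol to +12.4 kcal/mol; this step's correction lies inside that range. Add 10.2 kcal/mol to a further step's electronic barrier to estimate its barrier in free energy; of the class's counted steps at least four in five lay within the margin, 2.2 kcal/mol. This step's own sum, 23.4 kcal/mol, misses the computed 24.7 kcal/mol by 1.3 kcal/mol: inside the margin. B3LYP-D3(BJ)/def2-SVP puts this step's electronic barrier too low: on the same geometries ωB97M-V/def2-TZVP gives 25.7 kcal/mol.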